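Which bonds have to be broken and which made, named by their atom labels, in `CCOC1=[CH:4][C@:5]2(C)[N:8]=[N:2][C@H:1]1[N:3]=[N:7]2>>CCOc1[cH:1][n:2][n:8][c:5](C)[cH:4]1.[N:3]#[N:7]`? The step drawn here, read from left to right, is a retro-Diels-Alder loss of dinitrogen from the bicyclic adduct of an azine and an alkyne. Two bonds break, C5-N7 and N3-C1, and no two atoms that stand apart in the reactant become bonded in the products. The reactant, `CCOC1=[CH:4][C@:5]2(C)[N:8]=[N:2][C@H:1]1[N:3]=[N:7]2`, is a bicycle with C1 and C5 as its bridgeheads and three bridges of two atoms each: N2 and N8, N3 and N7, and C4 with the ring carbon that carries the ethoxy group. A single hydrogen stands on C1 and a methyl group on C5, and the ethoxy-bearing carbon is the neighbour of C1. Loss of both bonds frees the bridge of N3 and N7 as dinitrogen, `[N:3]#[N:7]`, and N7-N3 rises to a triple bond. The other two bridges and the bridgeheads make up one six-membered ring, `CCOc1[cH:1][n:2][n:8][c:5](C)[cH:4]1`, a pyridazine with N2 and N8 adjacent, all six of its ring bonds drawn aromatic. C1-N2, C5-N8 and C5-C4, single bonds in the reactant, gain double-bond character in this ring. N2-N8, drawn double in the reactant, loses part of its double-bond character. For both reaction energies the reactant side's energy is taken off the product side's: a difference between the separate, relaxed molecules of the two sides; throughout this class one molecule becomes two; the geometries, the harmonic frequencies and the energies all come from one level, B3LYP-D3(BJ)/def2-SVP in the gas phase; free energies are for ideal gases at 298.15 K, each species at 1 atm. The correction of this step is -13.7 kcal/mol: its reaction energy is -61.8 kcal/mol in electronic energy and -75.5 kcal/mol in free energy. -12.9 kcal/mol is the entropy term by itself: splitting one molecule into two trades vibration for translation and rotation; beside the entropy term stands -0.8 kcal/mol of zero-point energy and thermal enthalpy. Over all 8,144 computed steps in which one molecule becomes two, whatever their class, none larger than 24 non-hydrogen atoms, the middle one of the corrections is -15.1 kcal/mol; four in five stay between -17.1 kcal/mol and -13.3 kcal/mol; where no class is known, take 15.1 kcal/mol off the electronic reaction energy and keep a margin of 2.0 kcal/mol. That margin comes from the steps counted, most of which lose a small molecule, and does not hold for every class: many steps that split a molecule take off about 18 kcal/mol. Counting this class alone, 44 steps give a median correction of -13.4 kcal/mol, four in five between -14.2 kcal/mol and -13.1 kcal/mol; this step lies inside that range. On a further step of the class the estimate of the reaction energy in free energy is its electronic reaction energy less 13.4 kcal/mol, give or take 0.8 kcal/mol, that range's farthest reach from its median; it is the correction's spread that the margin measures: how accurate the reaction energy is at this level is another matter. For this step the coarser estimate is -76.9 kcal/mol, the computed value -75.5 kcal/mol: 1.4 kcal/mol away, inside the coarser rule's margin of 2.0 kcal/mol. By the class's median, -61.8 kcal/mol less 13.4 kcal/mol, the estimate for this step is -75.2 kcal/mol: a gap of 0.3 kcal/mol to the computed -75.5 kcal/mol, inside the class's margin of 0.8 kcal/mol; on this step the class's rule is the closer of the two.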